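You ask: how high is the barrier of this step, and what does its transition state look like when a forecast made from the drawing alone is laid beside the calculation?

Let us begin with what the forecaster could see, and what it could not. The forecaster could see the structures and the bonds that change, but it could see no number of the calculation. Here is the step that stood in front of it: `CO[C:1]([O:5][CH2:7][C:4]([Si](C)(C)C)=[CH2:6])=[S:9]>>CO[C:1](=[O:5])[S:9][CH2:6][C:4]([Si](C)(C)C)=[CH2:7]`. Read the drawing slowly. On the left, C1 carries the methoxy group, a double bond to S9 and a single bond to O5. O5 is joined to C7, C7 is joined to C4, and C4 carries the trimethylsilyl group and a double bond to C6. On the right, S9 is joined to C6, C1 has a double bond to O5, and the double bond of the allyl part lies between C4 and C7. Counting along S9, C1, O5, C7, C4 and C6 gives a chain of six atoms, and the new bond joins its two ends. So S9-C6 forms and O5-C7 breaks, while C1-O5 rises to a double bond and S9-C1 drops to a single bond. In the allyl part, C7-C4 gains double-bond character and C4-C6 drops to a single bond.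

The step drawn here, read from left to right, is a concerted [3,3] rearrangement of an O-allylic thiono compound to the S-allylic thiolo compound.

Now follow the forecaster through its three questions. The forecaster judged that moderate heating should suffice for this step, and it thought the trimethylsilyl group on C4 would give the barrier a small help. The forecaster concluded with a single figure for the barrier in free energy. For the geometry, the forecaster reasoned that O5-C7 would be stretched well beyond a normal single bond at the saddle point. The forecaster thought S9-C6 would be the longer of the two partial bonds because sulfur was the larger atom and its final bond would be long. The forecaster judged that both partial bonds would stand at a matching stage between their two ends, and it concluded that the transition state would be central.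

With those expectations set down, we can turn to the energies. The level is ωB97M-V/def2-TZVP//B3LYP-D3(BJ)/def2-SVP in the gas phase and the energies are given in free energy (harmonic, 1 atm), unless something else is named; a barrier is counted from the reactant at its lowest located minimum.

For this step the calculation gives a 30.9 kcal/mol barrier in free energy (harmonic, 1 atm) above the reactant at its lowest located minimum at ωB97M-V/def2-TZVP//B3LYP-D3(BJ)/def2-SVP in the gas phase. The blind forecast of 26.0 kcal/mol for the barrier in free energy (harmonic, 1 atm) above the reactant at its lowest located minimum at ωB97M-V/def2-TZVP//B3LYP-D3(BJ)/def2-SVP in the gas phase was 4.9 kcal/mol too low.

The two sides of the step stand apart by a -14.7 kcal/mol reaction energy in free energy (harmonic, 1 atm) between the separate, relaxed molecules of the two sides at ωB97M-V/def2-TZVP//B3LYP-D3(BJ)/def2-SVP in the gas phase.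

Now we can look at the saddle point itself, which carries a single imaginary frequency of 356i cm-1. Take the bond to oxygen and then the bond to sulfur. For the oxygen side, the optimised structures show an O5-C7 distance of 1.45 Å at the reactant end of the path and an O5-C7 distance of 1.94 Å at the transition state. The forecast of 2.05 Å for O5-C7 was 0.11 Å too long, which counts as a hit.

On the sulfur side, the path shows an S9-C6 distance of 1.84 Å at the product end of the path and an S9-C6 distance of 2.63 Å at the transition state. The forecast of 2.55 Å for S9-C6 was 0.08 Å too short, which counts as a hit.

Lengths alone leave the third question open, and one definition belongs here: charges are IAO charges and bond orders are Wiberg bond orders in the IAO basis, at B3LYP-D3(BJ)/def2-SVP.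

Look at the oxygen atom in the ring, which has O5 with a charge of -0.30 e at the reactant end of the path and O5 with a charge of -0.41 e at the transition state. The sulfur atom has S9 with a charge of -0.22 e at the reactant end of the path and S9 with a charge of -0.22 e at the transition state.

Around the ring, the saddle point has C1-O5 with a bond order of 1.42 and S9-C1 with a bond order of 1.34. The allyl part of the ring has C7-C4 with a bond order of 1.35 and C4-C6 with a bond order of 1.56. For the two bonds that the drawing marks as forming and breaking, the same structure has S9-C6 with a bond order of 0.28 and O5-C7 with a bond order of 0.40.

Set against their two ends, S9-C6 stands at 28% of its change in bond order, and O5-C7 stands at 56% of its change in bond order. By this measure O5-C7 is further along than S9-C6, not at the matching stage that the forecaster expected. On average the two forming and breaking bonds stand at 42% of their change in bond order. The blind forecast that the transition state would be central holds: the saddle point is central.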